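In `C/[N+:1]([O-:8])=[CH:4]/c1ccc(Cl)cc1` the nitrogen N1 carries a methyl group and the oxygen O8, and the carbon C4, doubly bonded to N1, carries one hydrogen and the chlorophenyl ring. In `FC(F)(F)C[C:2]#[CH:5]` the triple bond joins C2 and C5. C5 is the terminal carbon with its hydrogen, and C2 bears the trifluoroethyl group through a methylene link. C4 and O8 are the two ends that can take up new bonds, with N1 between them, and C2 and C5 are the two ends that the alkyne offers. A ring of five atoms closes whichever way the molecules meet, and the two ways differ in which alkyne carbon goes to which end.

One way is `C/[N+:1]([O-:8])=[CH:4]/c1ccc(Cl)cc1.FC(F)(F)C[C:2]#[CH:5]>>C[N:1]1[O:8][CH:5]=[C:2](CC(F)(F)F)[C@@H:4]1c1ccc(Cl)cc1`. Here C4-C2 forms and O8-C5 forms. The trifluoroethyl group ends up on the ring carbon bonded to C4, and the carbon with the hydrogen ends up bonded to O8. This is the substituted carbon at carbon path. The other way is `C/[N+:1]([O-:8])=[CH:4]/c1ccc(Cl)cc1.FC(F)(F)C[C:2]#[CH:5]>>C[N:1]1[O:8][C:2](CC(F)(F)F)=[CH:5][C@H:4]1c1ccc(Cl)cc1`. Here C4-C5 forms and O8-C2 forms. The trifluoroethyl group now stands on the ring carbon bonded to O8, and C5 with its hydrogen is bonded to C4. This is the substituted carbon at oxygen path. In both, C4-N1 drops to a single bond and the triple bond between C2 and C5 ends up as a ring double bond.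

From the structures alone the forecaster reasoned that the trifluoroethyl group would behave much like an ordinary alkyl substituent on the alkyne. It reasoned that this group would be an obstacle right at C2. In the substituted carbon at carbon path the aryl ring and the trifluoroethyl group would stand on neighbouring ring carbons, and the forecaster thought that this would burden the forming C4-C2 bond. In the other path the small O8 would take C2, and the forecaster judged that C4 would meet the bare C5. The forecaster argued that the terminal C5 would be the nucleophilic end of the alkyne and that it would pair with the electrophilic C4. The forecaster expected that the substituted carbon at oxygen path would have the lower barrier.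

Unless the sentence names something else, read every energy as electronic energy at ωB97M-V/def2-TZVP on geometries from B3LYP-D3(BJ)/def2-SVP in the gas phase and every barrier as measured from the separated molecules. The blind forecast that the substituted carbon at oxygen path would have the lower barrier does not hold: the barrier in electronic energy above the separated molecules at ωB97M-V/def2-TZVP//B3LYP-D3(BJ)/def2-SVP in the gas phase on the substituted carbon at oxygen path, 13.5 kcal/mol, and that on the substituted carbon at carbon path, 13.9 kcal/mol, are about the same.

Stated as a gap in the calculation, the barrier in electronic energy above the separated molecules at ωB97M-V/def2-TZVP//B3LYP-D3(BJ)/def2-SVP in the gas phase of the substituted carbon at carbon path and that of the substituted carbon at oxygen path lie 0.4 kcal/mol apart, which counts as about the same. The substituted carbon at oxygen path and the substituted carbon at carbon path lie too close to name a winner.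

What do the two saddle points look like? On each path the reacting atoms form a ring of five atoms, and the question is how far the new bonds have come there. The bond orders are of Wiberg's kind, in the IAO basis, at B3LYP-D3(BJ)/def2-SVP. The transition state is early in both paths. Taking the bonds of the fork in turn, C4-C2 has made 31% of its change in bond order at the transition state of the substituted carbon at carbon path, and O8-C5 has made 35% of its change in bond order. At the transition state of the substituted carbon at carbon path, O8-C5 and C4-C2 are about equally far along. The same question goes to the other pair of bonds. C4-C5 has made 35% of its change in bond order at the transition state of the substituted carbon at oxygen path, and O8-C2 has made 31% of its change in bond order. Set beside each other, the two paths are about the same in the mean share of their change in bond order that the two forming bonds have made and the synchronicity, all at the transition state.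

The paths differ in their partners: O8 meets C5 on one path and C2 on the other, and C4 takes the remaining alkyne carbon. Both products keep N1 and O8 bonded in the ring, and they differ in where the trifluoroethyl group stands. For these two products, the computed result is that the reaction energy in electronic energy between the separate, relaxed molecules of the two sides at ωB97M-V/def2-TZVP//B3LYP-D3(BJ)/def2-SVP in the gas phase on the substituted carbon at oxygen path, -48.1 kcal/mol, and that on the substituted carbon at carbon path, -48.8 kcal/mol, are about the same.

A second pair of barriers comes from the geometry calculation itself: the barrier in electronic energy above the separated molecules at B3LYP-D3(BJ)/def2-SVP in the gas phase on the substituted carbon at carbon path, 8.5 kcal/mol, is lower than that on the substituted carbon at oxygen path, 9.7 kcal/mol.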